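`C[N+:7]([B-:9](F)(F)[CH2:5][C:2](c1cccc(C#N)c1)=[CH2:4])=[CH2:1]>>C[N:7]([B:9](F)F)[CH2:1][CH2:4][C:2](c1cccc(C#N)c1)=[CH2:5]`

`CC(=O)OC[C:2](=[CH2:4])[CH2:5][B-:9](F)(F)[N+:7](C)=[CH2:1]>>CC(=O)OC[C:2]([CH2:4][CH2:1][N:7](C)[B:9](F)F)=[CH2:5]`

As drawn, from left to right, either reaction is a transfer of the allyl group from boron to the imine carbon within the adduct of an allylborane with an imine, over a ring of six, giving an aminoborane.

The 3-cyanophenyl member and the acetoxymethyl member share one reacting skeleton. In each reactant, N7 carries a methyl group, is double-bonded to the methylene carbon C1 and is singly bonded to the boron atom B9. N7 bears the formal positive charge and B9 the formal negative charge. B9 also holds two fluorine atoms and the methylene carbon C5. C5 is joined to C2, and C2 is double-bonded to the terminal methylene carbon C4. The atoms C1, N7, B9, C5, C2 and C4 thus form an open chain with C1 and C4 at its ends. In the same step, C4-C1 forms and C5-B9 breaks. C2-C5 rises to a double bond, while C4-C2 and N7-C1 each drop to a single bond.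

The one group that differs sits on C2, the central carbon of the allyl unit. No bond to C2 forms or breaks, and C2 is directly bonded to C4 and C5, the two carbons whose bonds do. In the 3-cyanophenyl member, C2 bears a benzene ring with a cyano group meta to the point of attachment. In the acetoxymethyl member, C2 bears a methylene carbon linked through oxygen to an acetyl group. Each product is an uncharged open-chain aminoborane: N7 carries the methyl group, the difluorinated boron B9 and a two-carbon chain, C1 and C4, that leads to C2. C2 keeps the varied group and ends in the terminal methylene carbon C5.

At 1.0 kcal/mol or less a gap counts as too close to call; both members' barriers are counted from the reactant at its lowest located minimum; all barriers here are electronic energies in the gas phase; both levels use one set of geometries, optimised at B3LYP-D3(BJ)/def2-SVP. The members are compared by their boat transition states, and the chair ones are left out. At B3LYP/def2-SVP the calculation gives 14.0 kcal/mol for the 3-cyanophenyl member and 15.7 kcal/mol for the acetoxymethyl member, a gap of 1.7 kcal/mol with the 3-cyanophenyl member as the lower. At B3LYP-D3(BJ)/def2-SVP, the 3-cyanophenyl member has a barrier of 13.6 kcal/mol and the acetoxymethyl member one of 13.3 kcal/mol; with 0.3 kcal/mol between the two, the barriers are too close to call. The 3-cyanophenyl member's barrier moves by -0.4 kcal/mol from B3LYP/def2-SVP to B3LYP-D3(BJ)/def2-SVP, the acetoxymethyl member's by -2.4 kcal/mol; the gap between the two, counted as the acetoxymethyl member's barrier less the 3-cyanophenyl member's, changes from +1.7 kcal/mol to -0.3 kcal/mol, by 2.0 kcal/mol. Taking the counted pairs of the class together, 182 pairs of 134 reactions, 1.4 kcal/mol is the median size of a barrier's move and 0.4 kcal/mol that of a gap's; eight of ten gaps move by 1.5 kcal/mol or less; taken over the 113 pairs whose gap is called at B3LYP/def2-SVP: the same order at B3LYP-D3(BJ)/def2-SVP in 99, the other order in none, too close to call in 14; the class's count takes in this pair too. For a further pair of this class, the gap at B3LYP/def2-SVP carries over to B3LYP-D3(BJ)/def2-SVP as it is, within 1.5 kcal/mol in eight cases of ten; a barrier by itself moves by 1.4 kcal/mol in the median, at least twice as far as a gap (0.4 kcal/mol); these numbers leave aside how near either level comes to the truth. Here the gap moves by 2.0 kcal/mol, which is beyond the allowance of 1.5 kcal/mol; the pair's order, called at B3LYP/def2-SVP, comes too close to call at B3LYP-D3(BJ)/def2-SVP.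

How often such an estimate holds was counted on some computed cases of the class; for further cases it may hold less often.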